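`C[C:1]#[N+:9][N-:7][C:3](c1ccccc1F)=[CH2:6]`

A methyl group on C1, a fluorophenyl ring on C3 and a methylene end at C6 are what the drawing puts at the reacting atoms: `C[C:1]#[N+:9][N-:7][C:3](c1ccccc1F)=[CH2:6]>>C[C:1]1=[N:9][N:7]=[C:3](c2ccccc2F)[CH2:6]1`. As drawn, from left to right, this step is a 1,5-electrocyclisation of an N-vinyl nitrile imine. Take the reactant from the methyl end. C1 carries that methyl group and is tied to N9 by a triple bond. N9 carries the formal positive charge and has two neighbours, C1 and N7, with no substituent of its own. N7 carries the formal negative charge and links N9 to C3. C3 is the inner carbon of the vinyl unit: it holds the aryl ring, which has fluorine on the ring carbon next to the point of attachment, and it is double-bonded to C6. C6 is the terminal carbon of that unit and bears two hydrogens. The reactant is therefore an open chain of five atoms, C1, N9, N7, C3 and C6, with the methyl group at one end and the methylene carbon at the other. C1 and C6 are the two ends of that chain, and C1-C6 is the one new bond. It closes a five-membered ring. C1-N9 goes from a triple bond to a double bond. C3-C6 drops to a single bond. N7-C3 rises to a double bond. No bond breaks as drawn. The product is neutral at both nitrogens, and C6 is now a ring methylene between C1 and C3, with C1 still carrying the methyl group and C3 the aryl ring. The geometries come from B3LYP-D3(BJ)/def2-SVP; the barriers, electronic energies in the gas phase, count from the reactant at its lowest located minimum. This step's barrier is 19.4 kcal/mol at M06-2X/def2-TZVP and 15.1 kcal/mol at ωB97M-V/def2-TZVP: it moves by -4.3 kcal/mol. The 99 steps of its class computed alike show -4.1 kcal/mol in the median for that change, eight of ten between -5.1 kcal/mol and -3.7 kcal/mol: this step lies inside that span. For a next step of this class computed alike: add the class's median to the barrier at M06-2X/def2-TZVP and allow for 1.0 kcal/mol: in eight of ten or more of these steps the sum lay that near the barrier at ωB97M-V/def2-TZVP. This step's own sum, 15.3 kcal/mol, misses its barrier at ωB97M-V/def2-TZVP by 0.2 kcal/mol: within the allowance; without the median added the miss is 4.3 kcal/mol; this step is itself among the 99 steps counted.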